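In the reaction as drawn, `CO[C:1](C)=[C:2]=O.C[CH:8]=[O:7]>>CO[C@@:1]1(C)[C:2](=O)[O:7][C@@H:8]1C`, a methoxy group and a methyl group sit on C1 of the ketene, and a methyl group and a hydrogen sit on C8 of the aldehyde. As drawn, from left to right, this step is a [2+2] cycloaddition of a ketene with a carbonyl compound to a beta-lactone. On the left stand two molecules: the ketene `CO[C:1](C)=[C:2]=O`, in which C1 is double-bonded to C2 and C2 to an unlabelled oxygen, and acetaldehyde `C[CH:8]=[O:7]`, in which C8 is double-bonded to O7. On the right stands one molecule, `CO[C@@:1]1(C)[C:2](=O)[O:7][C@@H:8]1C`, which contains a four-membered ring. Two bonds are new on the product side: C1-C8 and C2-O7. C1-C2 drops to a single bond, and C8-O7 drops to a single bond. In the product, O7 is the ring oxygen between C2 and C8, and C2 is the lactone carbonyl carbon, its oxygen outside the ring. C1 and C8 are stereocentres, each drawn with a defined configuration. One set of geometries, optimised at B3LYP-D3(BJ)/def2-SVP, serves both levels; all energies are electronic energies in the gas phase; a reaction energy is the difference between the separate, relaxed molecules of the two sides. For this step the calculation gives a reaction energy of -41.6 kcal/mol at M06-2X/def2-TZVP and of -43.3 kcal/mol at ωB97M-V/def2-TZVP, a shift of -1.7 kcal/mol. Within the class, over 383 counted steps, the shift has its median at -1.7 kcal/mol; -2.2 kcal/mol to -1.2 kcal/mol holds eight of ten; this step is among those counted and lies inside that span. For a further step in this class, its reaction energy at M06-2X/def2-TZVP less 1.7 kcal/mol stands for the one at ωB97M-V/def2-TZVP, give or take 0.5 kcal/mol, as far as that span reaches from the median; the margin is on the shift between the two levels alone, not on how accurate either level is. On this step -41.6 kcal/mol less 1.7 kcal/mol gives -43.3 kcal/mol, which is the value computed at ωB97M-V/def2-TZVP to the tenth.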